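The bonds to be made and broken carry the atom labels of `FC(F)(F)[C:7]1=[C:3](c2ncco2)[C:10](=[O:2])[C:9](=[O:1])[O:6]1>>[O+:1]#[C-:9].FC(F)(F)[C:7](=[O:6])[C:3](c1ncco1)=[C:10]=[O:2]`. The step drawn here, read from left to right, is a loss of carbon monoxide from a furan-2,3-dione to an alpha-oxoketene. O6-C9 and C9-C10 break, and each bond of the products joins two atoms that are already bonded in the reactant. The reactant, `[O:1]=[C:9]1[O:6][C:7](C(F)(F)F)=[C:3](c2ncco2)[C:10]1=[O:2]`, is one molecule with two five-membered rings, a dione ring and an oxazole ring attached to it. In the dione ring, the ring oxygen O6 bridges C7 and C9; C9 and C10 are adjacent carbonyl carbons, bearing O1 and O2 respectively; and C3 joins C10 to C7, with a carbon-carbon double bond between C3 and C7. C7 carries the trifluoromethyl group. C3 carries the oxazole ring, attached through the ring carbon that lies between its nitrogen and its oxygen. Both breaking bonds end at C9. C9 and O1 make up one product, `[C-:9]#[O+:1]`, and C9-O1 passes from a double bond to a triple bond, drawn with a positive formal charge on O1 and a negative formal charge on C9. The other product, `[O:2]=[C:10]=[C:3]([C:7](=[O:6])C(F)(F)F)c1ncco1`, is an open chain with the remaining atoms of the dione ring. O6-C7 rises to a double bond, and O6, a ring oxygen on the left, is a ketone oxygen on the right. C3-C7 drops to a single bond. C3-C10 rises to a double bond, and C10 is the central carbon of the ketene unit, doubly bonded to both C3 and O2. The level is B3LYP-D3(BJ)/def2-SVP in the gas phase, for geometries and harmonic frequencies too; both reaction energies are taken between the separate, relaxed molecules of the two sides, the reactant side's energy being taken off the product side's; the class is one in which one molecule becomes two; free energies are for ideal gases at 298.15 K, each species at 1 atm. This step's reaction energy: 17.9 kcal/mol in electronic energy, 2.1 kcal/mol in free energy; the correction is -15.8 kcal/mol. By itself the entropy term is -13.4 kcal/mol: each of the two products has translation and rotation of its own, where the one reactant had a single share; zero-point energy and thermal enthalpy make up the other -2.4 kcal/mol of the correction. Leaving the class aside and counting all 8,144 computed steps in which one molecule becomes two, none larger than 24 non-hydrogen atoms, the corrections have their median at -15.1 kcal/mol; -17.1 kcal/mol to -13.3 kcal/mol holds four in five; for a step whose class is not counted, that gives: electronic reaction energy less 15.1 kcal/mol, margin 2.0 kcal/mol. That margin comes from the steps counted, most of which lose a small molecule, and does not hold for every class: many steps that split a molecule take off about 18 kcal/mol. Among 350 counted steps of this class the median correction is -15.7 kcal/mol; -16.2 kcal/mol to -14.9 kcal/mol holds four in five; the step told here stands inside that range. To estimate the reaction energy in free energy of a further step of this class, take 15.7 kcal/mol off its electronic reaction energy and allow 0.8 kcal/mol (how far that range reaches from its median); the two margins come from how far the corrections scatter; the error of the level itself is in neither. The coarser rule, worked on this step, gives 2.8 kcal/mol where the calculation has 2.1 kcal/mol: 0.7 kcal/mol apart, inside the coarser rule's margin of 2.0 kcal/mol. By the class's rule the estimate is 17.9 kcal/mol less 15.7 kcal/mol, or 2.2 kcal/mol: a gap of 0.1 kcal/mol to the computed 2.1 kcal/mol, inside that rule's margin of 0.8 kcal/mol; the nearer estimate is the class's. B3LYP-D3(BJ)/def2-SVP puts this step's electronic reaction energy too high: on the same geometries ωB97M-V/def2-TZVP gives +9.5 kcal/mol. In free energy that makes -6.3 kcal/mol, which is downhill, not uphill.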